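The drawing comes first, since everything else has to be read against it: `Fc1c(F)c(F)c([N:8]=[N+:7]=[N-:2])c(F)c1F.CO/[CH:1]=[CH:5]/[N+](=O)[O-]>>CO[C@@H:1]1[N:2]=[N:7][N:8](c2c(F)c(F)c(F)c(F)c2F)[C@H:5]1[N+](=O)[O-]`. On the left, N8 of the azide carries a pentafluorophenyl ring, N7 is the central nitrogen and N2 the terminal one. The alkene has a methoxy group on C1 and a nitro group on C5, so each carbon that reacts bears one substituent besides its hydrogen. On the right, N8-C5 and N2-C1 are new bonds, C1-C5 drops to a single bond, N8-N7 drops to a single bond, and a ring of five atoms closes. The step drawn here, read from left to right, is a 1,3-dipolar cycloaddition of an azide to an alkene.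

What has to be known next? How high is the saddle point between these two ends, and does that height stay put when the kind of energy changes? Any height needs its terms stated: here the level is ωB97M-V/def2-TZVP//B3LYP-D3(BJ)/def2-SVP in the gas phase, energies are told in electronic energy and a barrier is measured from the separated molecules, save where something else is named. The bare electronic energy is the starting point, and the calculation finds a 21.3 kcal/mol barrier at ωB97M-V/def2-TZVP//B3LYP-D3(BJ)/def2-SVP in the gas phase, in electronic energy, above the separated molecules.

Can that number stand alone? Vibrations are missing from it, so zero-point energy is the first thing to test. Adding it yields a 21.9 kcal/mol barrier at ωB97M-V/def2-TZVP//B3LYP-D3(BJ)/def2-SVP in the gas phase, in electronic energy with zero-point energy, above the separated molecules. What of enthalpy? The computed value is a 21.5 kcal/mol barrier at ωB97M-V/def2-TZVP//B3LYP-D3(BJ)/def2-SVP in the gas phase, in enthalpy, above the separated molecules.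

Free energy is the next test, and here the answer is a 35.3 kcal/mol barrier at ωB97M-V/def2-TZVP//B3LYP-D3(BJ)/def2-SVP in the gas phase, in free energy (harmonic, 1 atm), above the separated molecules. What does this change of energy kind do at the level used for the geometry? The barrier, counted from the separated molecules, rises by 14.0 kcal/mol when free energy (harmonic, 1 atm) takes the place of electronic energy at B3LYP-D3(BJ)/def2-SVP in the gas phase.

Harmonic vibrations are themselves an assumption worth questioning. The treatment of low modes after Grimme gives each vibration an entropy between that of a harmonic oscillator and that of a free rotor, closer to the rotor the softer the vibration, while zero-point energy and enthalpy stay harmonic. With it the saddle point stands at a 36.5 kcal/mol barrier at ωB97M-V/def2-TZVP//B3LYP-D3(BJ)/def2-SVP in the gas phase, in free energy (low modes after Grimme, 1 atm), above the separated molecules.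

One choice remains open: the standard state. Harmonic vibrations now give a 33.4 kcal/mol barrier at ωB97M-V/def2-TZVP//B3LYP-D3(BJ)/def2-SVP in the gas phase, in free energy (harmonic, 1 M), above the separated molecules. Grimme's treatment gives a 34.6 kcal/mol barrier at ωB97M-V/def2-TZVP//B3LYP-D3(BJ)/def2-SVP in the gas phase, in free energy (low modes after Grimme, 1 M), above the separated molecules.

Where does the step lead once the ring has closed? The step has a -12.7 kcal/mol reaction energy at B3LYP-D3(BJ)/def2-SVP in the gas phase, in electronic energy, between the minima at the two ends of the path. The step shows a -20.9 kcal/mol reaction energy at ωB97M-V/def2-TZVP//B3LYP-D3(BJ)/def2-SVP in the gas phase, in electronic energy, between the minima at the two ends of the path.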